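The structure is `[NH:3]([c:7]1scc[n:4]1)[C:6](=[O:2])[c:5]1sc(=O)c2c(OC)c(OC)ccc2c1`. Starting at the two methoxy groups on neighbouring carbons of the benzene ring, the walk crosses the ring fusion into a six-membered ring that holds a sulfur atom and a ring carbonyl beside that sulfur. C5 sits in this ring, bonded to the sulfur on one side and to a carbon bearing hydrogen on the other. C5 carries the amide carbon C6, whose oxygen is O2. C6 is bonded to N3, and N3 bears H3 and C7. C7 belongs to a five-membered thiazole ring and stands between its sulfur and N4. No bond forms or breaks: this is a rotation around the carbon-nitrogen bond of an N-aryl amide. The moving part is C6-N3, with the fused ring system on its carbon and the thiazole on its nitrogen. The origin of both geometries and energies is OrbMol v2, a neural network potential. The drawing leaves several questions open. Which group faces O2 at each end? Does C6-N3 keep its length through the turn? Do the three bonds at N3 stay in one plane at the top? What becomes of C6-O2? Does N3-C7 turn as well? Does the ring at C5 hold still? What does the turn cost? The side of O2 is held by C7 at the outset and by H3 at the finish. At the top the torsion O2-C6-N3-H3 comes to 68°; it is about 175° at the outset and about 10° at the finish. The torsion O2-C6-N3-C7 passes from about 0° at the outset to -62° at the top and to about -160° at the finish. At the top C7 and H3 straddle the carbonyl plane and lean toward O2. C6-N3 is 1.36 Å at the outset, 1.45 Å at the top and 1.38 Å at the finish. The total of the bond angles around N3 reads about 340° at the top, against 360° at the outset and 359° at the finish. At the top C6-O2 reads 1.20 Å; it is 1.22 Å at the outset and 1.21 Å at the finish. The twist about N3-C7 (zero when flat) goes from about 0° at the outset to about 35° at the top and to about 20° at the finish. A turn about C5-C6 comes with the motion. Gas-phase electronic energy is meant, measured from the starting minimum. The turn passes over a 16.9 kcal/mol barrier. A single initial conformer stands behind the barrier. Counted from the start, the final form is 7.5 kcal/mol higher. Only one of the two paths over the top was followed. The final form then faces a return barrier of 9.4 kcal/mol. The potential approximates ωB97M-V in def2-TZVPD.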